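`COC[C:6]1([C:9](=O)[N:5]=[N+:1]=[N-:7])CC1>>COC[C:6]1([N:5]=[C:9]=O)CC1.[N:1]#[N:7]`

`CC(C)C[C:6]1([C:9](=O)[N:5]=[N+:1]=[N-:7])CC1>>CC(C)C[C:6]1([N:5]=[C:9]=O)CC1.[N:1]#[N:7]`

As drawn, from left to right, either reaction is a Curtius rearrangement.

The single change between the two structures is one group: the methoxymethyl member carries a methoxymethyl group where the isobutyl member carries an isobutyl group. Each reactant is an acyl azide built on a cyclopropane ring, and one ring carbon bears both the acyl azide and the varied group. That ring carbon is C6. It is bonded to the carbonyl carbon C9, and C9 is bonded to N5. N5 is doubly bonded to N1, which carries the formal positive charge, and N1 is doubly bonded to N7, which carries the formal negative charge. In both reactions the C6-N5 bond forms, while the C6-C9 bond and the N5-N1 bond break. The C9-N5 bond rises to a double bond. The N1-N7 bond, drawn double in the azide, is drawn triple in the product. The varied group sits directly on C6, an atom that gains one bond and loses another. Each reaction gives two products: dinitrogen, made up of N1 and N7, and a cyclopropane that bears the varied group and an isocyanate group on C6.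

Both members' barriers are counted from the reactant at its lowest located minimum; two barriers that lie 1.0 kcal/mol or less apart count as too close to call; the barriers are given at B3LYP-D3(BJ)/def2-SVP, in the gas phase, all of them; both kinds of energy are computed on one set of geometries, optimised at B3LYP-D3(BJ)/def2-SVP, with the harmonic frequencies from there; 298.15 K and 1 atm, ideal gas, are the conditions of the free energies.

The methoxymethyl member comes to a barrier of 41.2 kcal/mol in electronic energy, the isobutyl member to one of 38.5 kcal/mol: the two lie 2.7 kcal/mol apart, and the isobutyl member has the lower barrier.

In free energy one finds a barrier of 37.4 kcal/mol for the methoxymethyl member and of 34.7 kcal/mol for the isobutyl member: the two lie 2.7 kcal/mol apart, and the isobutyl member has the lower barrier.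

From electronic energy to free energy the methoxymethyl member's barrier moves by -3.8 kcal/mol and the isobutyl member's by -3.8 kcal/mol; the gap, the isobutyl member's barrier less the methoxymethyl member's, stays at -2.7 kcal/mol: unchanged to the tenth.

Across 297 counted pairs of 203 reactions in this class, by size, the median move is 3.7 kcal/mol for a barrier and 0.4 kcal/mol for a gap, and eight gaps of ten move by 0.6 kcal/mol or less; of the 146 pairs whose gap is called in electronic energy, the order in free energy is the same in 126, the reverse in none and too close to call in 20; this pair is one of those counted.

With a further pair of the class in view, the gap in electronic energy stands for the gap in free energy, give or take 0.6 kcal/mol in eight cases of ten; a single barrier is another matter: its median move, 3.7 kcal/mol, is at least twice the gap's, 0.4 kcal/mol; none of these numbers says how accurate the harmonic treatment is.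

Worked on this pair: a move of 0.0 kcal/mol, within the allowance of 0.6 kcal/mol; the order of the two holds, with the isobutyl member the lower in electronic energy as in free energy.

How often such an estimate holds was counted on some computed cases of the class; for further cases it may hold less often.

The electronic barriers are better taken from ωB97M-V/def2-TZVP, which on the same geometries gives 32.3 kcal/mol for the methoxymethyl member and 30.6 kcal/mol for the isobutyl member.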